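Note to self on this step: `CCOC(=O)/[CH:1]=[CH:7]\[CH2:9][O:2][C:5](C(F)(F)F)=[NH:4]>>CCOC(=O)[C@@H:1]([CH:7]=[CH2:9])[NH:4][C:5](C(F)(F)F)=[O:2]`. On the left, C1 carries the ethyl ester group and is double-bonded to C7. C7 is joined to the methylene carbon C9, and C9 to O2. O2 sits on C5, which also carries the trifluoromethyl group and is double-bonded to N4, and N4 carries one hydrogen. On the right, C1 carries the ester group, N4 and a vinyl group, and C5 is the amide carbon with the trifluoromethyl group still on it.

The step drawn here, read from left to right, is a [3,3]-sigmatropic rearrangement of an allylic imidate to an amide (the Overman type).

Reading the two sides against each other: N4-C1 forms and O2-C9 breaks. C5-O2 rises to a double bond, as does C9-C7, while N4-C5 drops to a single bond, as does C7-C1. At the saddle point the reacting atoms form a ring of six atoms, a chair. That saddle point and the minima on both sides were optimised at B3LYP-D3(BJ)/def2-SVP in the gas phase, and every other level here is a single point on those geometries.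

What is open: how high is the barrier at each level, and how far does the number differ from one level to the next? The setting, unless another is named: electronic energy, B3LYP-D3(BJ)/def2-SVP, the gas phase, with a barrier measured from the reactant at its lowest located minimum.

Shifts come next, taken in the order the names suggest. Keeping the basis set of the geometry's level, set against B3LYP-D3(BJ)/def2-SVP, B3LYP/def2-SVP//B3LYP-D3(BJ)/def2-SVP raises the barrier, counted from the reactant at its lowest located minimum, by 5.6 kcal/mol; both barriers are in electronic energy in the gas phase. Keeping the functional of the geometry's level and taking another basis set, set against B3LYP-D3(BJ)/def2-SVP, B3LYP-D3(BJ)/6-31G(d)//B3LYP-D3(BJ)/def2-SVP lowers the barrier, counted from the reactant at its lowest located minimum, by 1.3 kcal/mol; both barriers are in electronic energy in the gas phase. With functional and basis set both swapped, set against B3LYP-D3(BJ)/def2-SVP, ωB97X-D/6-311+G(d,p)//B3LYP-D3(BJ)/def2-SVP raises the barrier, counted from the reactant at its lowest located minimum, by 6.6 kcal/mol; both barriers are in electronic energy in the gas phase.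

Now the barriers themselves, in that same order of levels, with the geometry's own level in front. With the saddle point and the minima on both sides kept as optimised at B3LYP-D3(BJ)/def2-SVP, the barrier in electronic energy above the reactant at its lowest located minimum in the gas phase comes to 33.6 kcal/mol at B3LYP-D3(BJ)/def2-SVP, 39.2 kcal/mol at B3LYP/def2-SVP, 32.3 kcal/mol at B3LYP-D3(BJ)/6-31G(d) and 40.2 kcal/mol at ωB97X-D/6-311+G(d,p).

And the energy between the two ends of the step, in the same order? The calculation puts the step at a reaction energy that comes to -17.0 kcal/mol in electronic energy between the reactant and the product, each at its lowest located minimum at B3LYP-D3(BJ)/def2-SVP in the gas phase. Next stands a reaction energy that comes to -14.9 kcal/mol in electronic energy between the reactant and the product, each at its lowest located minimum at B3LYP/def2-SVP//B3LYP-D3(BJ)/def2-SVP in the gas phase. Then comes a reaction energy that comes to -15.1 kcal/mol in electronic energy between the reactant and the product, each at its lowest located minimum at B3LYP-D3(BJ)/6-31G(d)//B3LYP-D3(BJ)/def2-SVP in the gas phase. The list closes with a reaction energy that comes to -17.5 kcal/mol in electronic energy between the reactant and the product, each at its lowest located minimum at ωB97X-D/6-311+G(d,p)//B3LYP-D3(BJ)/def2-SVP in the gas phase.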